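Which bonds between the labelled atoms have to be made and broken in `FC(F)[C:6](CCCC/[CH:8]=[CH:7]/[CH:5]=[CH2:4])=[CH2:2]>>FC(F)[C@@:6]12CCCC[C@H:8]1[CH:7]=[CH:5][CH2:4][CH2:2]2`, and what stands at the reacting atoms?

The step drawn here, read from left to right, is an intramolecular Diels-Alder reaction.

C4-C2 and C8-C6 are the two new bonds, each a single bond between carbons. No pair of atoms comes fully apart: the double bonds C4-C5, C7-C8 and C2-C6 each drop to a single bond, and C5-C7 rises to a double bond. The reactant is an open carbon chain. At one end lies the diene C4, C5, C7, C8, with C4 as its terminal methylene carbon and C8 bearing one hydrogen. At the other end, C6 is doubly bonded to the terminal methylene carbon C2 and carries a difluoromethyl group. Four methylene groups link C6 to C8. The product is a bicycle of two six-membered rings that share the new bond C8-C6. One ring runs through C2, C4, C5, C7, C8 and C6 and holds the double bond C5-C7; the other consists of C6, C8 and the four linking carbons. In the product, C6 bears the difluoromethyl group and C8 bears a hydrogen, and both atoms are stereocentres as drawn.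

Electronic energies in the gas phase are used throughout; a reaction energy is the difference between the reactant and the product, each at its lowest located minimum; one set of geometries, optimised at B3LYP-D3(BJ)/def2-SVP, serves both levels. The reaction energy of this step is -38.2 kcal/mol at M06-2X/def2-TZVP, -40.6 kcal/mol at ωB97M-V/def2-TZVP: the reaction energy shifts by -2.4 kcal/mol. For this class (360 counted steps), shifts run from -4.0 kcal/mol to -2.5 kcal/mol in eight cases of ten, with a median of -3.2 kcal/mol; among those counted, this step lies over that span. Given a further step of the class, take 3.2 kcal/mol off its reaction energy at M06-2X/def2-TZVP to estimate the one at ωB97M-V/def2-TZVP, give or take 0.8 kcal/mol (how far the span above reaches from its median); the margin is on the shift between the two levels alone, not on how accurate either level is. This step by the rule: -38.2 kcal/mol less 3.2 kcal/mol comes to -41.4 kcal/mol; the calculation at ωB97M-V/def2-TZVP has -40.6 kcal/mol, 0.8 kcal/mol away, inside the margin; since the margin is the span's longer side, a step beyond the end nearer the median can still lie inside it.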